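Let us start with what has to be made and what has to be broken, and for that we put the whole step on the board: `CC(=O)[N-:4][N+:7](C)=[CH2:8].CC(C)[C:2]#[CH:6]>>CC(=O)[N:4]1[N:7](C)[CH2:8][C:2](C(C)C)=[CH:6]1`. Reading across, C8-C2 forms and N4-C6 forms. Nothing drawn on the left comes apart entirely. C8-N7 drops to a single bond, and C2-C6 goes from a triple bond on the left to a double bond on the right.

The step drawn here, read from left to right, is a 1,3-dipolar cycloaddition of an azomethine imine to an alkyne. Partner A is `[CH2:8]=[N+:7](C)[N-:4]C(C)=O`, which bears N4, N7 and C8, and partner B is `[CH:6]#[C:2]C(C)C`, which bears C2 and C6.

Now the neighbours of the reacting atoms. In partner A, N4 carries the negative formal charge and an acetyl group, N7 carries the positive formal charge and a methyl group, and C8 is a methylene end. In partner B, C2 bears the isopropyl group and C6 bears a hydrogen. The product is a five-membered ring with its two nitrogens side by side and one carbon-carbon double bond in the ring.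

That leaves us with open questions. How far has each new bond come at the transition state? Which partner hands electrons to the other? What does it cost to bend each partner into shape, and how high is the climb?

Take the geometry. The optimised structure has lengths of 2.27 Å for C8-C2 and 2.29 Å for N4-C6 at the transition state. For comparison, the product has C8-C2 at 1.52 Å at the product end of the path and N4-C6 at 1.40 Å.

Next we turn to bond orders, and here bond orders are Wiberg bond orders in the IAO basis and charges are IAO charges, at B3LYP-D3(BJ)/def2-SVP. The new bonds stand at C8-C2 with a bond order of 0.28 at the transition state and N4-C6 with a bond order of 0.25. The multiple bonds of the two partners stand at C8-N7 with a bond order of 1.44 and C2-C6 with a bond order of 2.55. How far along the way to the product is that? The two forming bonds have made 25% of their change in bond order on average. This is an early transition state, and the path has a single stage.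

Now the electrons. Which way do they go between the partners? Partner A has given up 0.03 e of charge at the transition state, and partner B has taken up 0.03 e of charge at the transition state. Looking at the frontier orbitals of the separate partners, the gap from the HOMO of partner B to the LUMO of partner A at B3LYP-D3(BJ)/def2-SVP, 5.5 eV, is smaller than the gap from the HOMO of partner A to the LUMO of partner B at B3LYP-D3(BJ)/def2-SVP, 7.1 eV.

We come to the energies, with a word on how we read them: unless the sentence names something else, read every energy as free energy (low modes after Grimme, 1 M) at ωB97M-V/def2-TZVP on geometries from B3LYP-D3(BJ)/def2-SVP in the gas phase and every barrier as measured from the complex of the two partners. What does the bending cost each partner? The electronic distortion energy of partner B at B3LYP-D3(BJ)/def2-SVP in the gas phase, 8.5 kcal/mol, is smaller than that of partner A, 12.9 kcal/mol. Set against this is an electronic interaction energy of -12.6 kcal/mol between the two distorted partners at the transition state at B3LYP-D3(BJ)/def2-SVP in the gas phase.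

How high is the climb, then? The calculation puts it at a 17.9 kcal/mol barrier in free energy (low modes after Grimme, 1 M) above the complex of the two partners at ωB97M-V/def2-TZVP//B3LYP-D3(BJ)/def2-SVP in the gas phase. And where does the step end? We arrive at a reaction energy that comes to -51.9 kcal/mol in free energy (low modes after Grimme, 1 M) between the minima at the two ends of the path at ωB97M-V/def2-TZVP//B3LYP-D3(BJ)/def2-SVP in the gas phase.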